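Take a look at `C[Si](C)(C)[C:5]1=[CH:8][C:7](=O)[C@H:9]1C#N` and begin with what is drawn. You have a four-membered ring. C5 carries the trimethylsilyl group and is doubly bonded to C8. C7 is the carbonyl carbon, and C9 carries the cyano group and one hydrogen. C9 is joined to both C7 and C5, so the cyano group stands right on the bond that will go.

Which bonds must change? C7-C9 breaks, C5-C9 rises to a double bond, C8-C5 drops to a single bond and C7-C8 rises to a double bond. The ring opens to a ketene. Written out, the two paths are `C[Si](C)(C)[C:5]1=[CH:8][C:7](=O)[C@H:9]1C#N>>C[Si](C)(C)/[C:5]([CH:8]=[C:7]=O)=[CH:9]\C#N` and `C[Si](C)(C)[C:5]1=[CH:8][C:7](=O)[C@@H:9]1C#N>>C[Si](C)(C)/[C:5]([CH:8]=[C:7]=O)=[CH:9]/C#N`. The two reactants are drawn as mirror images, but either enantiomer can take either path.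

The list of bonds is the same on both, so where do the paths part? They part in the geometry of the new double bond. In `C[Si](C)(C)/[C:5]([CH:8]=[C:7]=O)=[CH:9]\C#N`, the Z-alkene, the cyano group stands on the same side of C5-C9 as the trimethylsilyl group. In `C[Si](C)(C)/C(C=C=O)=C/C#N`, the E-alkene, it stands on the same side as the ketene arm.

What would you guess from these structures alone? The forecaster pictured a conrotatory opening with two senses of rotation at C9. The cyano group would turn inward on the way to the E-alkene and outward on the way to the Z-alkene. Inward would mean toward the ketene arm. The forecaster reasoned that an inward cyano group should accept electron density from the breaking bond. It thought that the slender group would meet only the small ketene carbon on the inward side. It argued that the outward cyano group would be driven toward the trimethylsilyl group on C5, and that this would raise the outward transition state. Both effects should point the same way. The forecaster expected that the E-alkene path would have the lower barrier. It also guessed a size for the gap between the two.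

Now the energies: barriers are counted from the minimum at the reactant end of the path; unless something else is named they are given in electronic energy, in the gas phase, at ωB97M-V/def2-TZVP//B3LYP-D3(BJ)/def2-SVP. The blind forecast that the E-alkene path would have the lower barrier does not hold: the barrier in electronic energy above the minimum at the reactant end of the path at ωB97M-V/def2-TZVP//B3LYP-D3(BJ)/def2-SVP in the gas phase on the E-alkene path, 26.1 kcal/mol, is higher than that on the Z-alkene path, 22.1 kcal/mol. As for the size of the gap, the blind forecast of 2.0 kcal/mol for the gap by which the E-alkene path would lie below the other, both barriers taken in electronic energy above the minimum at the reactant end of the path at ωB97M-V/def2-TZVP//B3LYP-D3(BJ)/def2-SVP in the gas phase, came out 6.0 kcal/mol too large.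

Put the two paths side by side. The Z-alkene path is favoured over the E-alkene path, of the paths computed. The barrier in electronic energy above the minimum at the reactant end of the path at ωB97M-V/def2-TZVP//B3LYP-D3(BJ)/def2-SVP in the gas phase of the Z-alkene path lies 4.0 kcal/mol below that of the E-alkene path. What about the two ends of each path? The reaction energy in electronic energy between the minima at the two ends of the path at ωB97M-V/def2-TZVP//B3LYP-D3(BJ)/def2-SVP in the gas phase on the E-alkene path, -4.6 kcal/mol, and that on the Z-alkene path, -4.1 kcal/mol, are about the same.

Now you can turn to the saddle points themselves. For the structures there, bond orders are Wiberg bond orders in the IAO basis and charges are IAO charges, at B3LYP-D3(BJ)/def2-SVP. Start with the bond that breaks. C7-C9 at the E-alkene transition state, 2.17 Å, is longer than that bond at the Z-alkene transition state, 2.11 Å. Where does each saddle point stand along its path? The Z-alkene transition state is central, and the E-alkene transition state is late. And the two carbons at the ends of the breaking bond? The two paths are about the same in the charge on C7 and the charge on C9, all at the transition state.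

One question remains for you: how far does the gap hang on the level? Beside the barriers you have already seen, place a barrier of 17.9 kcal/mol in electronic energy above the minimum at the reactant end of the path at B3LYP-D3(BJ)/def2-SVP in the gas phase on the Z-alkene path and a barrier of 23.0 kcal/mol in electronic energy above the minimum at the reactant end of the path at B3LYP-D3(BJ)/def2-SVP in the gas phase on the E-alkene path.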